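`N#Cc1cccc([C@H:8]2[CH:1]=[CH:9][CH2:3][N:2]=[N:5]2)c1>>N#Cc1cccc(/[CH:8]=[CH:1]/[CH:9]=[CH2:3])c1.[N:2]#[N:5]`

`C[C@H:8]1[CH:1]=[CH:9][CH2:3][N:2]=[N:5]1>>C/[CH:8]=[CH:1]/[CH:9]=[CH2:3].[N:2]#[N:5]`

The two reactions drawn here belong to one class: read from left to right, each is a retro-Diels-Alder loss of dinitrogen from a 3,6-dihydropyridazine to a diene.

The single change between the two structures is the group on C8: a 3-cyanophenyl group in the 3-cyanophenyl member, a methyl group in the methyl member. Each reactant is a six-membered ring that holds two adjacent nitrogen atoms. Around the ring, C8 is bonded to N5 and to C1, C1 is doubly bonded to C9, C9 is bonded to the methylene carbon C3, C3 is bonded to N2, and N2 is doubly bonded to N5. In both reactions C8-N5 breaks and C3-N2 breaks, and no bond forms between atoms that were apart. C8-C1 rises to a double bond, C9-C3 rises to a double bond, C1-C9 drops to a single bond, and N2-N5 rises to a triple bond. The varied group stands directly on C8, a ring carbon at one end of a breaking bond, and it stays on C8 in the product. In the 3-cyanophenyl member the cyano group sits on the benzene ring, meta to the ring carbon attached to C8. The products are dinitrogen, from N2 and N5, and an open-chain diene built from C8, C1, C9 and C3, drawn trans at C8-C1, with a methylene end at C3.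

Every barrier below is an electronic energy in the gas phase; two barriers that lie 1.0 kcal/mol or less apart count as too close to call; the zero of both barriers is the reactant at its lowest located minimum; one set of geometries, from B3LYP-D3(BJ)/def2-SVP, serves both levels. The 3-cyanophenyl member comes to a barrier of 4.6 kcal/mol at B3LYP/def2-SVP, the methyl member to one of 8.3 kcal/mol: the two lie 3.7 kcal/mol apart, and the 3-cyanophenyl member has the lower barrier. At B3LYP-D3(BJ)/def2-SVP the calculation gives 6.1 kcal/mol for the 3-cyanophenyl member and 8.4 kcal/mol for the methyl member; between the two lies a gap of 2.3 kcal/mol, the 3-cyanophenyl member being the lower. Set against B3LYP/def2-SVP, B3LYP-D3(BJ)/def2-SVP moves the 3-cyanophenyl member's barrier by +1.5 kcal/mol and the methyl member's by +0.1 kcal/mol; the gap between the two, counted as the methyl member's barrier less the 3-cyanophenyl member's, changes from +3.7 kcal/mol to +2.3 kcal/mol, by 1.4 kcal/mol. With 315 pairs of 253 reactions of this class counted, the median size of a barrier's move is 0.4 kcal/mol, that of a gap's move 0.3 kcal/mol; 0.8 kcal/mol or less holds for eight of ten gaps; among the 159 pairs with a called gap at B3LYP/def2-SVP the order is the same at B3LYP-D3(BJ)/def2-SVP for 128, the other way round for 1 and too close to call for 30; the count holds this pair too. If a further pair of this class is in question, the gap at B3LYP-D3(BJ)/def2-SVP is usually found within 0.8 kcal/mol of the gap at B3LYP/def2-SVP; the barriers themselves move somewhat further: 0.4 kcal/mol in the median against 0.3 kcal/mol, less than twice as far; how true either level is lies outside these numbers. With 1.4 kcal/mol, the move of this pair's gap lies beyond the 0.8 kcal/mol that eight of ten keep; and the order stands: the lower barrier is the 3-cyanophenyl member's at B3LYP/def2-SVP and at B3LYP-D3(BJ)/def2-SVP.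

How often such an estimate holds was counted on some computed cases of the class; for further cases it may hold less often.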